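`c1ccc(O[C@H:1]([CH2:5][CH:2]=[CH2:4])[CH:9]=[CH2:8])cc1>>c1ccc(O/[CH:1]=[CH:9]/[CH2:8][CH2:4][CH:2]=[CH2:5])cc1`

`Fc1ccc([C@H:1]([CH2:5][CH:2]=[CH2:4])[CH:9]=[CH2:8])cc1>>Fc1ccc(/[CH:1]=[CH:9]/[CH2:8][CH2:4][CH:2]=[CH2:5])cc1`

As drawn, from left to right, either reaction is a Cope rearrangement.

The phenoxy member and the 4-fluorophenyl member share one carbon chain, running C4, C2, C5, C1, C9, C8, with a double bond between C4 and C2 at one end and a double bond between C9 and C8 at the other. Each molecule is an open-chain diene. C1 is its stereocentre, carrying one hydrogen and bonded to C5, a methylene carbon, and to C9. In both reactions the new bond C4-C8 forms between the two methylene ends of the chain, and C5-C1 breaks. C2-C5 rises to a double bond, and so does C1-C9, while C4-C2 and C9-C8 each drop to a single bond. The one group that is changed stands on C1, an atom that loses a bond. The phenoxy member has a phenoxy group there, joined to C1 through its oxygen. The 4-fluorophenyl member has a 4-fluorophenyl group, joined to C1 through a ring carbon, with the fluorine at the opposite ring position. Each product is again an open chain: the group now stands on a double bond, trans to C8 across it, C8 and C4 are adjacent methylene carbons, and a terminal double bond closes the chain at C5.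

The barriers are given in electronic energy, all of them at B3LYP-D3(BJ)/def2-SVP; a gap is called only where it is larger than 1.0 kcal/mol; no structure is optimised anew in the solvent model: the geometries are the gas-phase ones; the zero of both barriers is the reactant at its lowest located minimum. The phenoxy member comes to a barrier of 31.8 kcal/mol in the gas phase, the 4-fluorophenyl member to one of 28.0 kcal/mol; the 4-fluorophenyl member's is the lower by 3.8 kcal/mol. In a conductor-like polarizable continuum model of acetonitrile the barrier is 31.9 kcal/mol for the phenoxy member and 28.1 kcal/mol for the 4-fluorophenyl member; between the two lies a gap of 3.8 kcal/mol, the 4-fluorophenyl member being the lower. From the gas phase to the conductor-like model of acetonitrile the phenoxy member's barrier moves by +0.1 kcal/mol and the 4-fluorophenyl member's by +0.1 kcal/mol; the gap, the 4-fluorophenyl member's barrier less the phenoxy member's, stays at -3.8 kcal/mol: unchanged to the tenth. With 249 pairs of 192 reactions of this class counted, a single barrier moves by a median of 0.2 kcal/mol, the gap of a pair by a median of 0.3 kcal/mol, signs left aside; eight of ten gaps stay within 0.5 kcal/mol; counted over the 150 pairs whose gap is called in the gas phase: the same order in the conductor-like model of acetonitrile in 144, the other order in none, too close to call in 6; the count takes in this pair too. As for a further pair of this class, what the gap is in the gas phase serves as the estimate in the conductor-like model of acetonitrile, and eight of ten stay within 0.5 kcal/mol of that; the barriers themselves move no further in this class: 0.2 kcal/mol in the median against 0.3 kcal/mol; the 0.5 kcal/mol comes from the spread of the gaps' moves and says nothing of the error of the continuum model. With 0.0 kcal/mol, the move of this pair's gap lies within the allowance of 0.5 kcal/mol; the 4-fluorophenyl member has the lower barrier in the gas phase and in the conductor-like model of acetonitrile alike: the order holds.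

How often such an estimate holds was counted on some computed cases of the class; for further cases it may hold less often.

B3LYP-D3(BJ)/def2-SVP puts the gas-phase barriers too low: on the same geometries ωB97M-V/def2-TZVP gives 39.0 kcal/mol for the phenoxy member and 35.6 kcal/mol for the 4-fluorophenyl member.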